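`CC(=O)[N-:7]/[N+:6](C)=[N:4]/C.C/[CH:5]=[CH:2]/OC(F)(F)F>>CC(=O)[N:7]1[N:6](C)[N:4](C)[C@@H:2](OC(F)(F)F)[C@@H:5]1C`

`CC(=O)[N-:7]/[N+:6](C)=[N:4]/C.CO/[CH:2]=[CH:5]/C>>CO[C@H:2]1[N:4](C)[N:6](C)[N:7](C(C)=O)[C@@H:5]1C`

The two reactions shown share their class: either one, taken from left to right as drawn, is a 1,3-dipolar cycloaddition of an azimine to an alkene.

A single group separates the two reactions: the trifluoromethoxy member has a trifluoromethoxy group on C2, and the methoxy member has a methoxy group at that position. In both members, the left-hand side holds two separate molecules. One is the azimine, an open chain of three nitrogen atoms, N7, N6 and N4, with an acetyl group on N7 and a methyl group on each of N6 and N4; N7 bears a formal negative charge and N6 a formal positive charge. The other is the alkene, in which a double bond joins C2 to C5 and a methyl group stands on C5. The right-hand side of each member is one molecule, built around a five-membered ring of three nitrogen atoms and two carbon atoms. It has two bonds that the left-hand side lacks, N4-C2 and N7-C5. N4-N6 drops to a single bond, and C2-C5 drops to a single bond. The formal charges on N7 and N6 are gone. The changed group is bound through its oxygen atom directly to C2 on both sides, and so it stands on an atom whose bonds change. On the left-hand side C2 is an alkene carbon; on the right-hand side it is a ring carbon bonded to N4 and C5.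

The same structures, those optimised in the gas phase, are used in both media; both reaction energies are defined alike: the difference between the separate, relaxed molecules of the two sides, with the left-hand side subtracted; the reaction energies compared are electronic ones, from the single level B3LYP-D3(BJ)/def2-SVP; lower means further towards the negative; at 1.0 kcal/mol or less apart, two reaction energies are too close to call.

In the gas phase, -46.3 kcal/mol is computed as the reaction energy of the trifluoromethoxy member, -44.8 kcal/mol as that of the methoxy member: the trifluoromethoxy member is lower in reaction energy by 1.5 kcal/mol.

In a conductor-like polarizable continuum model of toluene the reaction energy of the trifluoromethoxy member is -44.5 kcal/mol and that of the methoxy member -42.7 kcal/mol; the difference comes to 1.8 kcal/mol, and the lower value belongs to the trifluoromethoxy member.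

Subtracting the trifluoromethoxy member's reaction energy from the methoxy member's gives the energy of a formal exchange: the methoxy member's reaction forwards, the trifluoromethoxy member's backwards.

The trifluoromethoxy member's reaction energy shifts by +1.8 kcal/mol between the gas phase and the conductor-like model of toluene; the methoxy member's shifts by +2.1 kcal/mol; the difference between the two changes by 0.3 kcal/mol, from +1.5 kcal/mol to +1.8 kcal/mol.

In this class, where 300 pairs of 222 reactions are counted, one reaction energy shifts by 3.3 kcal/mol and a pair's difference by 0.5 kcal/mol (median sizes); in eight pairs out of ten the difference changes by 0.9 kcal/mol at most; 235 pairs can be ranked in the gas phase, and in the conductor-like model of toluene the ranking is unchanged in 218, reversed in none and lost, as too close, in 17; the pairs counted for the class include this pair.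

For a pair of the class that was not counted, estimate the difference in the conductor-like model of toluene by the one in the gas phase; eight times out of ten the two lie within 0.9 kcal/mol; the ranking is kept in 218 of 235 ranked pairs; a difference changes by 0.5 kcal/mol in the median, a reaction energy on its own shifts by 3.3 kcal/mol: at least twice as much; the 0.9 kcal/mol reflects how the differences scatter, not how accurate the continuum model is.

Held against that rule, this pair's difference changes by 0.3 kcal/mol, within the rule's 0.9 kcal/mol; the trifluoromethoxy member stays the lower member, in the gas phase and in the conductor-like model of toluene.

How often such an estimate holds was counted on some computed cases of the class; for further cases it may hold less often.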